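`C[N+:3](=[CH2:4])[CH2-:9].c1ccc([C:2]#[CH:6])nc1>>C[N:3]1[CH2:4][CH:6]=[C:2](c2ccccn2)[CH2:9]1`

`C[N+:3](=[CH2:4])[CH2-:9].CO[C:2]#[CH:6]>>CO[C:2]1=[CH:6][CH2:4][N:3](C)[CH2:9]1`

One class holds both reactions shown: taken from left to right as drawn, either one is a 1,3-dipolar cycloaddition of an azomethine ylide to an alkyne.

Same in both reactions: the left-hand side holds the azomethine ylide, with a methyl group on N3, the methylene C4 double-bonded to N3, and the methylene C9 carrying a negative formal charge, while N3 carries a positive one. Its partner in each case is a terminal alkyne, C2 triple-bonded to C6, with a hydrogen on C6. The right-hand side in each case is one neutral molecule with a five-membered ring made of N3, C4, C6, C2 and C9. Bond changes, the same for both members: C4-C6 forms and C9-C2 forms, two carbon-carbon bonds that the left-hand side lacks. The C4-N3 double bond drops to a single bond. The C6-C2 triple bond is now a double bond, inside the ring. The formal charges on N3 and C9 are gone. What differs is one group on the alkyne. In the 2-pyridyl member it is a pyridine ring joined through its carbon next to the ring nitrogen; in the methoxy member it is a methoxy group joined through oxygen. On both sides of both reactions this group stands directly on C2, an atom whose bonds change.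

Neither the kind of energy nor the medium changes: each number is an electronic reaction energy in the gas phase; one definition serves both members: right-hand side less left-hand side, taken between the separate, relaxed molecules of the two sides; which member has the lower, that is the more negative, reaction energy is said only for differences above 1.0 kcal/mol; the four numbers rest on the structures optimised at B3LYP-D3(BJ)/def2-SVP. At B3LYP-D3(BJ)/def2-SVP the reaction energy of the 2-pyridyl member is -89.9 kcal/mol and that of the methoxy member -95.9 kcal/mol; the difference comes to 6.0 kcal/mol, and the lower value belongs to the methoxy member. Taken at B3LYP-D3(BJ)/def2-TZVP, the reaction energy is -81.6 kcal/mol in the 2-pyridyl member's case and -88.4 kcal/mol in the methoxy member's; the methoxy member's reaction energy is the lower of the two, by 6.8 kcal/mol. On paper, the methoxy member's reaction forwards and the 2-pyridyl member's backwards add up to an exchange, whose energy is the methoxy member's reaction energy less the 2-pyridyl member's. The shifts from B3LYP-D3(BJ)/def2-SVP to B3LYP-D3(BJ)/def2-TZVP are +8.3 kcal/mol (the 2-pyridyl member) and +7.5 kcal/mol (the methoxy member); the difference between the two changes by 0.8 kcal/mol, from -6.0 kcal/mol to -6.8 kcal/mol. Within the class (876 counted pairs from 582 reactions), one reaction energy shifts by 7.4 kcal/mol and a pair's difference by 0.4 kcal/mol (median sizes); in eight pairs out of ten the difference changes by 0.9 kcal/mol at most; a lower member can be named at B3LYP-D3(BJ)/def2-SVP in 763 pairs: at B3LYP-D3(BJ)/def2-TZVP the same member is lower in 738, the other in none, and the call is too close in 25; this pair was itself counted for the class. If a further pair from the class is to be judged, take the difference as it stands at B3LYP-D3(BJ)/def2-SVP and use that value at B3LYP-D3(BJ)/def2-TZVP: eight pairs out of ten stay within 0.9 kcal/mol; the lower member stays the lower in 738 of 763 pairs that can be ranked; a difference changes by 0.4 kcal/mol in the median, a reaction energy on its own shifts by 7.4 kcal/mol: at least twice as much; what is measured is the change of level, not the error of either level. This pair: a change of 0.8 kcal/mol in the difference, within the 0.9 kcal/mol that covers eight pairs in ten; at B3LYP-D3(BJ)/def2-SVP as at B3LYP-D3(BJ)/def2-TZVP, the lower reaction energy belongs to the methoxy member.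

How often such an estimate holds was counted on some computed cases of the class; for further cases it may hold less often.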